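A: In `Br[C@H:6]1[CH:8]=[CH:3][S:9]1>>Br/[CH:6]=[CH:8]/[CH:3]=[S:9]`, how long is the ring bond S9-C6 at the transition state, and what does reaching it cost?

B: Name the step first.

A: As drawn, from left to right, this step is a four-electron ring opening of a 2H-thiete.

B: Then walk me through the drawing.

A: The reactant is a four-membered ring with one sulfur in it, and the product is an open chain. C6 carries the bromine and one hydrogen, and C3 and C8 share the ring double bond. S9-C6 breaks. S9-C3 rises to a double bond, C8-C6 rises to a double bond, and C3-C8 drops to a single bond. For the bonds and charges, bond orders are Wiberg bond orders in the IAO basis and charges are IAO charges, at B3LYP-D3(BJ)/def2-SVP.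

B: Start with the length of the breaking bond.

A: The optimised structures have S9-C6 at 1.88 Å at the reactant end of the path and S9-C6 at 2.44 Å at the transition state.

B: How far has that bond come?

A: S9-C6 stands at 49% of its change in bond order, with S9-C6 with a bond order of 0.56.

B: And the other bonds in the ring?

A: There the calculation has S9-C3 with a bond order of 1.38, C8-C6 with a bond order of 1.30 and C3-C8 with a bond order of 1.55.

B: Which end of the breaking bond takes up electrons?

A: At one end the charges run from 0.13 e on S9 at the reactant end of the path to -0.04 e on S9 at the transition state. The other end runs from -0.20 e on C6 at the reactant end of the path to -0.13 e on C6 at the transition state.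

B: Where between reactant and product does this structure lie?

A: The transition state is central, and the path has a single stage.

B: How high is the climb?

A: Unless something else is named, an energy here is an electronic energy at ωB97M-V/def2-TZVP on geometries from B3LYP-D3(BJ)/def2-SVP in the gas phase and a barrier is counted from the minimum at the reactant end of the path. The calculation gives a barrier that comes to 24.7 kcal/mol above the minimum at the reactant end of the path, in electronic energy at ωB97M-V/def2-TZVP//B3LYP-D3(BJ)/def2-SVP in the gas phase.

B: And where does the step end?

A: In the calculation, it closes with a reaction energy of -2.6 kcal/mol between the minima at the two ends of the path, in electronic energy at ωB97M-V/def2-TZVP//B3LYP-D3(BJ)/def2-SVP in the gas phase.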